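The forecaster thought of the boron and its three-carbon chain before anything else. The step as drawn is `C1CO[B:5]([CH2:1]/[CH:8]=[CH:3]/C2CC2)O1>>C1CO[B:5]([C@H:3](C2CC2)[CH:8]=[CH2:1])O1`. The step drawn here, read from left to right, is a 1,3-borotropic shift of an allylboron compound.

Which bonds have to change? On the left, B5 stands in a five-membered ring with two oxygens and two ring carbons, and it also carries the methylene carbon C1. C1 is joined to C8, C8 is double-bonded to C3, and C3 bears the cyclopropyl group. On the right, the same boron ring hangs on C3, which still bears the cyclopropyl group, and C8 and C1 make up a terminal alkene. B5-C3 forms and B5-C1 breaks. C1-C8 rises to a double bond and C8-C3 drops to a single bond.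

How high should the climb be? The forecaster reasoned that the ring oxygens feed their lone pairs into the empty boron orbital. That should make the boron a poor acceptor, and the interaction behind the shift should then be weak. The barrier was therefore expected to be higher than for a boron bearing only carbon substituents.

What should the saddle point look like? The forecaster pictured the boron bridging C1 and C3 through its empty orbital. The forecaster argued that the reactant gains from an internal disubstituted alkene with the cyclopropyl group able to donate into it. It reasoned that the product pays with a terminal alkene and a boron on a secondary carbon between the cyclopropyl and vinyl groups. The product should therefore lie uphill, and the transition state should lean toward it. The cyclopropyl group was expected to add to that lean as the boron nears C3, which would make the transition state late. B5-C3 should come out shorter than B5-C1, and both should have the length of partial bonds.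

Now to the calculation. It locates a saddle point with a single imaginary frequency of 479i cm-1; the path runs in one stage.

What lengths does that structure have? The forming bond is B5-C3 at 1.58 Å at the product end of the path. The optimised structure has B5-C3 at 1.81 Å at the transition state. The forecast of 2.17 Å for B5-C3 was 0.36 Å too long. The breaking bond is B5-C1 at 1.57 Å at the reactant end of the path. The computed geometry shows B5-C1 at 1.89 Å at the transition state. The forecast of 2.28 Å for B5-C1 was 0.39 Å too long. Side by side, B5-C3 at the transition state, 1.81 Å, is shorter than B5-C1, 1.89 Å.

How high is the climb to this structure? The level is PBE0-D3(BJ)/def2-SVP//B3LYP-D3(BJ)/def2-SVP in the gas phase and the energies are given in free energy (low modes after Grimme, 1 M), unless something else is named; a barrier is counted from the reactant at its lowest located minimum. The barrier in free energy (low modes after Grimme, 1 M) above the reactant at its lowest located minimum in the gas phase, always with the saddle point and the minima on both sides as optimised at B3LYP-D3(BJ)/def2-SVP, comes to 43.4 kcal/mol at B3LYP-D3(BJ)/def2-SVP, 44.6 kcal/mol at B3LYP-D3(BJ)/6-31G(d), 42.0 kcal/mol at ωB97M-V/def2-TZVP, 42.8 kcal/mol at ωB97X-D/6-311+G(d,p) and 38.2 kcal/mol at PBE0-D3(BJ)/def2-SVP. The blind forecast of 27.0 kcal/mol for the barrier in free energy (low modes after Grimme, 1 M) above the reactant at its lowest located minimum at PBE0-D3(BJ)/def2-SVP//B3LYP-D3(BJ)/def2-SVP in the gas phase was 11.2 kcal/mol too low.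

How do the two ends of the step compare? The calculation gives a reaction energy in free energy (low modes after Grimme, 1 M) between the separate, relaxed molecules of the two sides at PBE0-D3(BJ)/def2-SVP//B3LYP-D3(BJ)/def2-SVP in the gas phase that comes to 4.7 kcal/mol.

Does a surrounding medium move the climb? Going from the gas phase to the SMD (solvation model based on density) continuum model of toluene at B3LYP-D3(BJ)/def2-SVP, in electronic energy, moves the barrier, counted from the reactant at its lowest located minimum, by 0.5 kcal/mol, which counts as about the same. Going from the gas phase to the SMD (solvation model based on density) continuum model of acetonitrile at B3LYP-D3(BJ)/def2-SVP, in electronic energy, moves the barrier, counted from the reactant at its lowest located minimum, by 0.5 kcal/mol, which counts as about the same.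

Next come the bonds themselves. Bond orders are Wiberg bond orders in the IAO basis and charges are IAO charges, at B3LYP-D3(BJ)/def2-SVP. What do the two bonds to boron carry? The saddle point has a B5-C3 bond order of 0.52 at the transition state and a B5-C1 bond order of 0.47. The carbon chain between them has a C1-C8 bond order of 1.30 and a C8-C3 bond order of 1.23.

And the charges on the three atoms at stake? The calculation pairs B5 with a charge of 0.50 e at the reactant end of the path with B5 with a charge of 0.49 e at the transition state. One carbon end has C1 with a charge of -0.40 e at the reactant end of the path beside C1 with a charge of -0.36 e at the transition state. The other has C3 with a charge of -0.14 e at the reactant end of the path beside C3 with a charge of -0.21 e at the transition state.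

How far has each bond come? B5-C3 has made 55% of its change in bond order, and B5-C1 has made 52% of its change in bond order. The two forming and breaking bonds have made 54% of their change in bond order on average, with a synchronicity of 0.97 at the transition state. As to the position of the saddle point along the path, the blind forecast that the transition state would be late does not hold: the saddle point is central.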